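What are the barrier, the lengths of the two forming bonds and the position of the transition state for the step `O=[N+]([O-])c1ccc([C:2]#[N+:9][CH2-:5])cc1.N#C/[CH:6]=[CH:4]\C#N>>N#C[C@H:6]1[C:2](c2ccc([N+](=O)[O-])cc2)=[N:9][CH2:5][C@H:4]1C#N`?

The forecaster could see the structures, the bonds that change and what was asked, and it could see no number of the calculation. As drawn, from left to right, this step is a 1,3-dipolar cycloaddition of a nitrile ylide to an alkene. Partner A is `[CH2-:5][N+:9]#[C:2]c1ccc([N+](=O)[O-])cc1`, which bears C2, C5 and N9, and partner B is `N#C/[CH:6]=[CH:4]\C#N`, which bears C4 and C6. In partner A, C2 carries the nitrophenyl ring, N9 stands between C2 and C5, and C5 is a methylene end. In partner B, C4 and C6 are joined by the double bond, and each carries a cyano group. The new bonds are C2-C6 and C5-C4, while C6-C4 drops to a single bond and C2-N9 drops from a triple to a double bond. The product is `N#C[C@@H]1CN=C(c2ccc([N+](=O)[O-])cc2)[C@@H]1C#N`, a ring of five members.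

The forecaster reasoned that C5 would be the nucleophilic end of the dipole, which is probably mistaken, as in a nitrile ylide that end is usually the nitrile carbon, here C2. It reasoned that the cyano groups would make the alkene strongly electrophilic, and it expected the filled orbital of the ylide to meet the empty orbital of the alkene. The forecaster thought that the nitro group would blunt the ylide somewhat. It expected the aryl ring and the nitro group to hold back bonding at C2. From this one would expect C5-C4 to be the clearly shorter forming bond at the transition state and C2-C6 the longer one. The forecaster judged the dipole highly reactive and the alkene strongly activated. It concluded that this should limit the barrier above the complex of the two partners. It expected little bond formation at the transition state, which should then be early.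

First the energy. For the energies, unless the sentence names something else, read every energy as electronic energy at ωB97M-V/def2-TZVP on geometries from B3LYP-D3(BJ)/def2-SVP in the gas phase and every barrier as measured from the complex of the two partners. The step carries a reaction energy that comes to -69.2 kcal/mol in electronic energy between the minima at the two ends of the path at ωB97M-V/def2-TZVP//B3LYP-D3(BJ)/def2-SVP in the gas phase. The climb to the transition state comes out as a barrier of 2.5 kcal/mol in electronic energy above the complex of the two partners at ωB97M-V/def2-TZVP//B3LYP-D3(BJ)/def2-SVP in the gas phase. The blind forecast of 6.0 kcal/mol for the barrier in electronic energy above the complex of the two partners at ωB97M-V/def2-TZVP//B3LYP-D3(BJ)/def2-SVP in the gas phase was 3.5 kcal/mol too high. The partners have to deform to reach this geometry, and the electronic distortion energy of partner A at B3LYP-D3(BJ)/def2-SVP in the gas phase, 9.0 kcal/mol, is larger than that of partner B, 4.1 kcal/mol. Once deformed, they meet with an electronic interaction energy of -20.1 kcal/mol between the two distorted partners at the transition state at B3LYP-D3(BJ)/def2-SVP in the gas phase. Among the frontier orbitals the calculation places the HOMO of partner A at -6.0 eV at B3LYP-D3(BJ)/def2-SVP and the LUMO of partner B at -3.2 eV at B3LYP-D3(BJ)/def2-SVP. Of the two pairings of filled and empty orbitals, the gap from the HOMO of partner A to the LUMO of partner B at B3LYP-D3(BJ)/def2-SVP, 2.8 eV, is smaller than the gap from the HOMO of partner B to the LUMO of partner A at B3LYP-D3(BJ)/def2-SVP, 5.9 eV.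

Next, the geometry of the saddle point. The optimised structure has C2-C6 measuring 2.38 Å at the transition state. The forecast of 2.70 Å for C2-C6 was 0.32 Å too long. At the methylene end, the same structure has C5-C4 measuring 2.48 Å. The forecast of 2.25 Å for C5-C4 was 0.23 Å too short. The path ends with C2-C6 measuring 1.55 Å at the product end of the path and C5-C4 measuring 1.56 Å. Along the path the bonds change in one stage.

For bonding and charge, the bond orders are of Wiberg's kind, in the IAO basis and the charges are IAO charges, at B3LYP-D3(BJ)/def2-SVP. How far has the bonding come at that saddle point? The bond order of C2-C6 at the transition state, 0.23, and that of C5-C4, 0.23, are about the same. Inside the two partners, the transition state has a bond order of 1.50 for C6-C4 at the transition state and a bond order of 1.46 for C5-N9. The methylene carbon has C5 with a charge of -0.27 e at the reactant end of the path and C5 with a charge of -0.21 e at the transition state. The alkene carbon C4 has C4 with a charge of -0.16 e at the reactant end of the path and C4 with a charge of -0.20 e at the transition state. At the other forming bond, the calculation assigns C2 with a charge of 0.02 e at the reactant end of the path and C2 with a charge of 0.09 e at the transition state. Its alkene carbon has C6 with a charge of -0.14 e at the reactant end of the path and C6 with a charge of -0.18 e at the transition state. C2-C6 stands at 20% of its change in bond order, and C5-C4 stands at 21% of its change in bond order. C5-C4 and C2-C6 are about equally far along at the transition state, with a synchronicity of 0.99 at the transition state. The two forming bonds have made 21% of their change in bond order on average at the transition state. As to where the transition state lies on the path, the blind forecast that the transition state would be early holds: the transition state is early.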